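`Clc1ccc[n:4]c1.Clc1ccc([C:1](=[O:3])[O:5][OH:6])cc1`

The bonds to be made are N4-O6 and H6-O3, and the bonds to be broken are O6-H6 and O6-O5, in the reaction `Clc1ccc[n:4]c1.Clc1ccc([C:1](=[O:3])[O:5][OH:6])cc1>>Clc1ccc[n+:4]([O-:6])c1.Clc1ccc([C:1]([OH:3])=[O:5])cc1`. As drawn, from left to right, this step is an oxidation of a pyridine at nitrogen to its N-oxide by a peracid. The pyridine is a six-membered ring with N4 as its one ring heteroatom. Both ring carbons attached to N4 carry hydrogen, and a chlorine atom stands on a ring carbon separated from N4 by one ring carbon. N4 carries no substituent and no formal charge in this reactant. In the peracid, C1 is attached to a benzene ring that has a chlorine atom para to C1. C1 is double-bonded to O3 and single-bonded to O5, O5 is linked to O6, and O6 bears H6. O6 is the oxygen atom transferred: in the peracid it has bonds to O5 and H6, and in the product its one bond is to N4. H6 ends on O3, the carbonyl oxygen of the peracid. O5-C1 rises to a double bond and C1-O3 drops to a single bond. In the new ring product, N4 bears a formal positive charge and O6 a formal negative charge, while C1 of the new carboxylic acid has O5 as its carbonyl oxygen and O3 as its hydroxyl oxygen. Gas phase, electronic energies, barriers from the separated molecules; the geometries come from B3LYP-D3(BJ)/def2-SVP. 14.9 kcal/mol at B3LYP/def2-SVP, 12.1 kcal/mol at B3LYP-D3(BJ)/def2-SVP: this step's barrier moves by -2.8 kcal/mol between the two. In its class the 58 steps computed alike have a median move of -2.9 kcal/mol; the middle eight tenths reach from -5.2 kcal/mol to -2.7 kcal/mol: this step lies inside that span. For a next step computed alike expect the barrier at B3LYP-D3(BJ)/def2-SVP within 2.3 kcal/mol of its barrier at B3LYP/def2-SVP plus the class's median: the sum lay that near in eight of ten or more of the steps counted. If nothing is added, this step's barrier at B3LYP/def2-SVP is 2.8 kcal/mol off the one at B3LYP-D3(BJ)/def2-SVP; with the median added the sum reads 12.0 kcal/mol and misses by 0.1 kcal/mol: within the allowance. This step is itself among the 58 steps counted.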